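`C/[N:6]=[N+:7](\C)[N-:8]C(=O)C(F)(F)F.C[CH:3]=[CH2:9]>>C[N:6]1[N:7](C)[N:8](C(=O)C(F)(F)F)[C@@H:3](C)[CH2:9]1`

`C/[N:6]=[N+:7](\C)[N-:8]C(=O)C(F)(F)F.C1CC1[CH:3]=[CH2:9]>>C[N:6]1[N:7](C)[N:8](C(=O)C(F)(F)F)[C@H:3](C2CC2)[CH2:9]1`

One class holds both reactions shown: taken from left to right as drawn, either one is a 1,3-dipolar cycloaddition of an azimine to an alkene.

The methyl member carries a methyl group on C3, and the cyclopropyl member carries a cyclopropyl group there. Each left-hand side holds two separate molecules. One is the azimine, a chain of three nitrogens, N6, N7 and N8, with a methyl group on N6, a methyl group on N7 and a trifluoroacetyl group on N8. It is drawn with a double bond N6-N7, a positive charge on N7 and a negative charge on N8. The other molecule is the alkene, with its double bond C3-C9; C9 is the methylene end. Each right-hand side holds one molecule, a five-membered ring of N6, N7, N8, C3 and C9 with no formal charges. The new bonds are N6-C9 and N8-C3, which tie the two ends of the nitrogen chain to the two alkene carbons. N6-N7 drops to a single bond, and C9-C3 drops to a single bond. The changed group sits on C3, an atom whose bonds change, on both sides: on the left C3 is an alkene carbon, on the right a ring carbon bonded to N8 and C9.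

The structures of reactants and products were optimised once, at B3LYP-D3(BJ)/def2-SVP, and both levels use them; a reaction energy is, for both members, the difference between the separate, relaxed molecules of the two sides, left-hand side subtracted from right-hand side; lower means more negative or less positive, and a lower member is named only where the two differ by more than 1.0 kcal/mol; gas phase and electronic energy are common to the four reaction energies.

The methyl member has a reaction energy of -49.0 kcal/mol at M06-2X/def2-TZVP, the cyclopropyl member one of -44.4 kcal/mol; the difference comes to 4.6 kcal/mol, and the lower value belongs to the methyl member.

Taken at ωB97M-V/def2-TZVP, the reaction energy is -50.6 kcal/mol in the methyl member's case and -46.4 kcal/mol in the cyclopropyl member's; the two differ by 4.2 kcal/mol, with the methyl member the lower.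

The difference, the cyclopropyl member's reaction energy less the methyl member's, is what a formal exchange would cost or give: the cyclopropyl member's reaction forwards together with the methyl member's backwards.

Putting ωB97M-V/def2-TZVP in place of M06-2X/def2-TZVP shifts the methyl member's reaction energy by -1.6 kcal/mol and the cyclopropyl member's by -2.0 kcal/mol; the difference reads +4.6 kcal/mol at M06-2X/def2-TZVP and +4.2 kcal/mol at ωB97M-V/def2-TZVP and so changes by 0.4 kcal/mol.

For this class the count runs over 289 pairs, which draw on 214 reactions: a reaction energy shifts by 2.0 kcal/mol in the median, a difference by 0.4 kcal/mol (sizes only); eight in ten differences change by 0.7 kcal/mol at most; for the 215 pairs that can be ranked at M06-2X/def2-TZVP, the ranking at ωB97M-V/def2-TZVP is the same in 208, reversed in none and too close to call in 7; that count includes this pair.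

If a further pair from the class is to be judged, the difference at M06-2X/def2-TZVP serves as the estimate at ωB97M-V/def2-TZVP, to within 0.7 kcal/mol eight times out of ten; the ranking is kept in 208 of 215 ranked pairs; for a single reaction energy the median shift is 2.0 kcal/mol, two times the difference's 0.4 kcal/mol or more; agreement between the two settings is counted; the accuracy of either level is a separate matter.

This pair: a change of 0.4 kcal/mol in the difference, within the 0.7 kcal/mol that covers eight pairs in ten; the methyl member stays the lower member, at M06-2X/def2-TZVP and at ωB97M-V/def2-TZVP.

How often such an estimate holds was counted on some computed cases of the class; for further cases it may hold less often.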